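Start with the bonds that have to be made and broken, and keep the reaction in front of you: `CCC/[CH:7]=[S+:8]/[O-:3].CC(=O)[C:5]#[CH:6]>>CCC[C@@H:7]1[S:8][O:3][CH:6]=[C:5]1C(C)=O`. The step drawn here, read from left to right, is a 1,3-dipolar cycloaddition of a sulfine (a thiocarbonyl oxide) to an alkyne. Two bonds have to be made, C7-C5 and O3-C6. And what has to give way? C7-S8 drops to a single bond, and the triple bond C5-C6 becomes a double bond.

Now look at the molecules. What is the sulfine here? Its carbon, C7, bears a propyl group and one hydrogen and is double-bonded to S8. S8 carries the formal positive charge and is singly bonded to O3, which carries the formal negative charge. You have three atoms in a row, C7, S8 and O3, and the two ends of that row, C7 and O3, take up the new bonds. And the alkyne? It is a terminal one: C6 bears one hydrogen, and C5 bears an acetyl group, attached through its carbonyl carbon. Which end goes where? C7 joins C5, the carbon with the acetyl group, and O3 joins C6, the carbon with the hydrogen. S8-O3 is drawn single on both sides of the arrow. At the saddle point, C7, S8, O3, C6 and C5 form a ring of five atoms.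

What is new in the product? You now have a five-membered ring of one sulfur, one oxygen and three carbons, with no formal charges. C7 is a stereocentre, drawn with one configuration, and the ring's double bond joins C5, with its acetyl group, to C6, with its hydrogen and O3.

Gas phase, electronic energies, barriers from the separated molecules; the geometries come from B3LYP-D3(BJ)/def2-SVP. +0.1 kcal/mol: by so much this step's barrier moves from M06-2X/def2-TZVP, 15.3 kcal/mol, to ωB97M-V/def2-TZVP, 15.4 kcal/mol. That move has a median of -0.5 kcal/mol in its class (511 steps computed alike) and runs from -1.1 kcal/mol to +0.2 kcal/mol in eight of ten: this step lies inside that span. The class's median move, -0.5 kcal/mol, is small: what counts on a next step of this class computed alike is the allowance: the barrier at M06-2X/def2-TZVP with the median added came within 0.7 kcal/mol of the barrier at ωB97M-V/def2-TZVP in eight of ten or more of these steps. On this step itself 15.3 kcal/mol with the median added gives 14.8 kcal/mol, 0.6 kcal/mol from the 15.4 kcal/mol at ωB97M-V/def2-TZVP: within that allowance.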